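One group is swapped between these two molecules: the methylene on the ring carbon carries a cyanomethyl group in `N#CCC[C@:3]1([Cl:2])[N:8]=[N:7]1` and a trifluoromethoxy group in `FC(F)(F)OC[C@@:3]1([Cl:2])[N:8]=[N:7]1`. Everything else is identical. Each molecule has a three-membered ring of one carbon and two nitrogens, with the nitrogens joined by a double bond. The ring carbon, C3, also holds a chlorine.

The step of interest is the loss of nitrogen, drawn here for the cyanomethyl member: `N#CCC[C@:3]1([Cl:2])[N:8]=[N:7]1>>N#CCC[C:3][Cl:2].[N:8]#[N:7]`. C3-N8 breaks, C3-N7 breaks, the two nitrogens leave as a dinitrogen molecule, and C3 stays behind with its chlorine and its chain. The swapped group is attached to the methylene, and the methylene is attached to C3. The group sits two bonds out from C3, on an atom that loses no bond.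

What does a swap at that position do to the barrier for losing nitrogen? How long is each ring bond at the transition state? Where does each reaction end?

For the energies, the level is ωB97M-V/def2-TZVP//B3LYP-D3(BJ)/def2-SVP in the gas phase and the energies are given in electronic energy, unless something else is named; a barrier is counted from the reactant at its lowest located minimum. From the trifluoromethoxy member to the cyanomethyl member the barrier in electronic energy above the reactant at its lowest located minimum at ωB97M-V/def2-TZVP//B3LYP-D3(BJ)/def2-SVP in the gas phase goes up by 2.7 kcal/mol, from 31.4 kcal/mol to 34.1 kcal/mol.

Next come the transition states themselves, and for what sits on the atoms there, the charges are IAO charges and the bond orders are of Wiberg's kind, in the IAO basis, at B3LYP-D3(BJ)/def2-SVP. The transition state is central in both members.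

How long has C3-N8 become in each member? C3-N8 at the transition state of the cyanomethyl member, 1.76 Å, is shorter than that bond at the transition state of the trifluoromethoxy member, 2.06 Å. And its partner in the ring, C3-N7? C3-N7 at the transition state of the trifluoromethoxy member, 1.76 Å, is shorter than that bond at the transition state of the cyanomethyl member, 2.07 Å. Read within one molecule at a time, C3-N8 at the transition state of the cyanomethyl member, 1.76 Å, is shorter than C3-N7, 2.07 Å, and C3-N8 at the transition state of the trifluoromethoxy member, 2.06 Å, is longer than C3-N7, 1.76 Å.

The atoms of the ring come next, beginning with the nitrogens. The charge on N8 at the transition state of the cyanomethyl member, 0.02 e, is more positive than that at the transition state of the trifluoromethoxy member, -0.03 e. N7 gives a second contrast between the two members: the charge on N7 at the transition state of the cyanomethyl member, -0.07 e, is more negative than that at the transition state of the trifluoromethoxy member, 0.02 e. At C3, the calculation has a charge of -0.05 e on C3 at the transition state of the cyanomethyl member beside a charge of -0.07 e on C3 at the transition state of the trifluoromethoxy member.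

Once the nitrogen has gone, the reaction energy in electronic energy between the separate, relaxed molecules of the two sides at ωB97M-V/def2-TZVP//B3LYP-D3(BJ)/def2-SVP in the gas phase for the cyanomethyl member, 8.4 kcal/mol, is higher than that for the trifluoromethoxy member, 5.5 kcal/mol. For a second reading of the two barriers, the barrier in electronic energy above the reactant at its lowest located minimum at B3LYP-D3(BJ)/def2-SVP in the gas phase for the cyanomethyl member, 33.4 kcal/mol, is higher than that for the trifluoromethoxy member, 31.8 kcal/mol.

Now back to the ring: how does the C3-N7 distance at the transition state go along with the barrier in this pair?

In this pair the lower barrier in electronic energy above the reactant at its lowest located minimum at ωB97M-V/def2-TZVP//B3LYP-D3(BJ)/def2-SVP in the gas phase goes with the shorter C3-N7 distance at the transition state.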